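Seeing `C[O:4][N:7](C)[NH:2][NH:5]C>>C[O:4][NH:2][N:7](C)[NH:5]C`, the forecaster thought of an exchange across the central nitrogen pair. It pictured both migrating atoms bridging the two central nitrogens at once. It reasoned that such a four-center shift of sigma bonds would be intrinsically costly. It expected no lone pair to assist in the usual way. It also expected the lone pairs on oxygen and nitrogen to add repulsion inside the tight ring. The forecaster judged that these costs would set the barrier. It reasoned that reactant and product were close relatives, so the exchange should be close to thermoneutral. It concluded that the transition state should sit midway between them. It expected the breaking and forming bonds to be stretched by comparable amounts. It assumed that partial bonds in such a bridged ring would lengthen beyond normal single bonds. It guessed a length for the forming N7-N5 on that footing. It expected the breaking N7-O4 to be a little shorter than N7-N5, because a nitrogen-oxygen single bond should be shorter than a nitrogen-nitrogen one.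

Now I set all that aside and read the structures myself. I go atom by atom. In the reactant, the methoxy oxygen O4 sits on N7. N7 also carries a methyl group and is bonded to N2. N2 carries a hydrogen and is bonded to N5. N5 carries a hydrogen and a methyl group. In the product, O4 sits on N2 and N5 sits on N7. N7 keeps its methyl group. The two central nitrogens stay bonded. So N7-O4 breaks and N2-N5 breaks. N7-N5 forms and N2-O4 forms. That makes two bonds broken and two made. At the transition state the reacting atoms form a ring of four atoms. I have my map. I commit to geometry next, one bond at a time.

I start at N7, where the oxygen leaves. The reactant has N7-O4 at 1.43 Å at the reactant end of the path. Then comes N7-O4 at 2.15 Å at the transition state. The forecast of 1.92 Å for N7-O4 came out 0.23 Å too short.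

I stay at N7 for the incoming nitrogen. The product holds N7-N5 at 1.39 Å at the product end of the path. Then comes N7-N5 at 1.69 Å at the transition state. The forecast of 1.98 Å for N7-N5 came out 0.29 Å too long.

Now N2, the other central nitrogen. For N2-N5 I take N2-N5 at 1.39 Å at the reactant end of the path, then N2-N5 at 1.64 Å at the transition state. For N2-O4 I take N2-O4 at 2.10 Å, then N2-O4 at 1.43 Å at the product end of the path.

Distances done. I move on to bond orders. The bond orders are of Wiberg's kind, in the IAO basis and the charges are IAO charges, at B3LYP-D3(BJ)/def2-SVP. I begin again at N7. N7-O4 stands at 81% of its change in bond order at the transition state, and N7-N5 stands at 62% of its change in bond order. I cross over to N2. N2-N5 stands at 33% of its change in bond order, and N2-O4 stands at 19% of its change in bond order. I want the raw values beside these. The bond order of N7-O4 at the transition state, 0.22, is smaller than that of N2-N5, 0.70. The bond order of N7-N5 at the transition state, 0.64, is larger than that of N2-O4, 0.22. What about the sequence along the path? Along the path N7-O4 changes before N2-N5. Along the path N7-N5 changes before N2-O4.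

Now the ring as a whole. On average the four forming and breaking bonds stand at 49% of their change in bond order at the transition state. The blind forecast that the transition state would be central holds: the transition state is central. The calculation assigns a synchronicity of 0.69 at the transition state. The path has a single stage.

One atom still deserves a look, the migrating oxygen. On O4 I set a charge of -0.33 e on O4 at the reactant end of the path beside a charge of -0.63 e on O4 at the transition state.

Last question: how high? What follows is electronic energy at ωB97M-V/def2-TZVP on geometries from B3LYP-D3(BJ)/def2-SVP in the gas phase wherever nothing else is named, with each barrier counted from the minimum at the reactant end of the path. I take the two ends of the path to begin with, and the calculation gives a 0.7 kcal/mol reaction energy in electronic energy between the minima at the two ends of the path at ωB97M-V/def2-TZVP//B3LYP-D3(BJ)/def2-SVP in the gas phase. Then the summit, where I land on an 84.2 kcal/mol barrier in electronic energy above the minimum at the reactant end of the path at ωB97M-V/def2-TZVP//B3LYP-D3(BJ)/def2-SVP in the gas phase. The blind forecast of 50.0 kcal/mol for the barrier in electronic energy above the minimum at the reactant end of the path at ωB97M-V/def2-TZVP//B3LYP-D3(BJ)/def2-SVP in the gas phase came out 34.2 kcal/mol too low.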